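In the step `CCOC(=O)[C:8]1=[CH:1][O:9][C:2]1(C)C>>CCOC(=O)[C:8]([CH:1]=[O:9])=[C:2](C)C`, one bond has to break, O9-C2, and no atom gains a new partner. The reactant carries a four-membered ring. The ester group stands on C8, the two methyl groups stand on C2, and C1 carries a single hydrogen. In the drawn product, O9-C1 rises to a double bond, C8-C2 rises to a double bond, and C1-C8 drops to a single bond. As drawn, from left to right, this step is a four-electron ring opening of a 2H-oxete.

How high is the saddle point that separates these two structures? And what number does that height take in each kind of energy in which it can be quoted? One saddle point can carry several correct numbers, and each number below refers to that same structure, so the convention has to be stated at the outset. Energies are given in electronic energy at ωB97M-V/def2-TZVP//B3LYP-D3(BJ)/def2-SVP in the gas phase, unless something else is named, and a barrier is counted from the reactant at its lowest located minimum.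

The calculation places the saddle point of this step at a barrier of 23.7 kcal/mol in electronic energy above the reactant at its lowest located minimum at ωB97M-V/def2-TZVP//B3LYP-D3(BJ)/def2-SVP in the gas phase. The bare electronic energy is the starting point of the series. Zero-point energy is the vibrational energy that a molecule retains even in its lowest vibrational state. With this term included, the step has a barrier of 21.9 kcal/mol in electronic energy with zero-point energy above the reactant at its lowest located minimum at ωB97M-V/def2-TZVP//B3LYP-D3(BJ)/def2-SVP in the gas phase. Going from electronic energy to electronic energy with zero-point energy at B3LYP-D3(BJ)/def2-SVP in the gas phase lowers the barrier, counted from the reactant at its lowest located minimum, by 1.8 kcal/mol.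

Enthalpy is the next kind of energy, and here the step shows a barrier of 21.9 kcal/mol in enthalpy above the reactant at its lowest located minimum at ωB97M-V/def2-TZVP//B3LYP-D3(BJ)/def2-SVP in the gas phase. Free energy comes next, in its harmonic form, with a barrier of 22.0 kcal/mol in free energy (harmonic, 1 atm) above the reactant at its lowest located minimum at ωB97M-V/def2-TZVP//B3LYP-D3(BJ)/def2-SVP in the gas phase. Low modes treated after Grimme give a barrier of 21.9 kcal/mol in free energy (low modes after Grimme, 1 atm) above the reactant at its lowest located minimum at ωB97M-V/def2-TZVP//B3LYP-D3(BJ)/def2-SVP in the gas phase.

The standard state is the last entry in this series. The harmonic treatment then gives a barrier of 22.0 kcal/mol in free energy (harmonic, 1 M) above the reactant at its lowest located minimum at ωB97M-V/def2-TZVP//B3LYP-D3(BJ)/def2-SVP in the gas phase. The treatment after Grimme gives a barrier of 21.9 kcal/mol in free energy (low modes after Grimme, 1 M) above the reactant at its lowest located minimum at ωB97M-V/def2-TZVP//B3LYP-D3(BJ)/def2-SVP in the gas phase. Going from electronic energy to free energy (low modes after Grimme, 1 M) at B3LYP-D3(BJ)/def2-SVP in the gas phase lowers the barrier, counted from the reactant at its lowest located minimum, by 1.8 kcal/mol.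

So much for the saddle point. Where does the step lead once the ring has opened?

The step has a reaction energy of -14.7 kcal/mol in electronic energy between the minima at the two ends of the path at ωB97M-V/def2-TZVP//B3LYP-D3(BJ)/def2-SVP in the gas phase. The same step has a reaction energy of -18.7 kcal/mol in electronic energy between the minima at the two ends of the path at B3LYP-D3(BJ)/def2-SVP in the gas phase.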